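How high is the barrier of this step, and what does that number count from?

Let us go slowly and start with the drawing: `CO[C:5](=O)[C@@:8]1(C)[CH:1]=[CH:6][C:4](C(C)C)=[CH:2]1>>CO[C:5](=O)[C@H:2]1[C:8](C)=[CH:1][CH:6]=[C:4]1C(C)C`. Both molecules hold a five-membered carbon ring. In the reactant, C8 is the saturated ring carbon, and it carries a methyl group and the ester group, which is bonded through its carbonyl carbon C5. Next to C8 stands C2, which carries one hydrogen and is joined by a double bond to C4, and C4 bears the isopropyl group. The other ring double bond is C6-C1. As drawn, C5-C8 breaks and the new bond C5-C2 forms. C8-C1 and C4-C6 each rise to a double bond, while C2-C4 and C6-C1 each drop to a single bond. The step drawn here, read from left to right, is a [1,5]-sigmatropic shift of an acyl group around a cyclopentadiene ring.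

A blind forecaster would start from these structures alone. The forecaster reasoned that the carbonyl carbon should have a low-lying antibonding orbital to accept electron density from the diene end. It expected this to stabilise the transition state relative to a purely hydrocarbon migration. It expected a barrier under that of a simple alkyl or hydrogen shift across the same ring. For the reaction energy, the forecaster reasoned that the product should gain by parting the methyl and ester groups. It thought the methyl group should also stabilise the diene from its new ring position, and that the new double bond would be more substituted. The forecaster assumed that the isopropyl group beside the ester would offset part of this gain. It concluded that the product should lie beneath the reactant.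

Now we need numbers, and a convention for them: energies are given in electronic energy at ωB97M-V/def2-TZVP//B3LYP-D3(BJ)/def2-SVP in the gas phase, unless something else is named, and a barrier is counted from the reactant at its lowest located minimum. The calculation finds a 31.1 kcal/mol barrier in electronic energy above the reactant at its lowest located minimum at ωB97M-V/def2-TZVP//B3LYP-D3(BJ)/def2-SVP in the gas phase. The blind forecast of 22.0 kcal/mol for the barrier in electronic energy above the reactant at its lowest located minimum at ωB97M-V/def2-TZVP//B3LYP-D3(BJ)/def2-SVP in the gas phase lies 9.1 kcal/mol under the calculated value.

You also asked about the starting point of the count. The minimum at the reactant end of the path is a starting point of its own, and from it the path has a 31.1 kcal/mol barrier in electronic energy above the minimum at the reactant end of the path at ωB97M-V/def2-TZVP//B3LYP-D3(BJ)/def2-SVP in the gas phase.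

Next, hold the geometries still and change the method alone. With the saddle point and the minima on both sides kept as optimised at B3LYP-D3(BJ)/def2-SVP, the barrier in electronic energy above the reactant at its lowest located minimum in the gas phase comes to 28.1 kcal/mol at B3LYP-D3(BJ)/def2-SVP, 28.2 kcal/mol at B3LYP/6-31G(d), 29.6 kcal/mol at B3LYP-D3(BJ)/def2-TZVP, 28.4 kcal/mol at M06-2X/6-31G(d) and 31.1 kcal/mol at ωB97M-V/def2-TZVP. Each result can then stand against the level of the geometries themselves. Going from B3LYP-D3(BJ)/def2-SVP to B3LYP/6-31G(d)//B3LYP-D3(BJ)/def2-SVP, in electronic energy in the gas phase, moves the barrier, counted from the reactant at its lowest located minimum, by 0.1 kcal/mol, which counts as about the same. In the second pairing, going from B3LYP-D3(BJ)/def2-SVP to M06-2X/6-31G(d)//B3LYP-D3(BJ)/def2-SVP, in electronic energy in the gas phase, moves the barrier, counted from the reactant at its lowest located minimum, by 0.3 kcal/mol, which counts as about the same. In the third pairing, going from B3LYP-D3(BJ)/def2-SVP to B3LYP-D3(BJ)/def2-TZVP//B3LYP-D3(BJ)/def2-SVP, in electronic energy in the gas phase, raises the barrier, counted from the reactant at its lowest located minimum, by 1.5 kcal/mol.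

That leaves the place where the step leads. The path shows a reaction energy in electronic energy between the minima at the two ends of the path at ωB97M-V/def2-TZVP//B3LYP-D3(BJ)/def2-SVP in the gas phase that comes to -2.5 kcal/mol. The geometry's own level yields a reaction energy in electronic energy between the minima at the two ends of the path at B3LYP-D3(BJ)/def2-SVP in the gas phase that comes to -4.4 kcal/mol. The two sides have a reaction energy in electronic energy between the separate, relaxed molecules of the two sides at ωB97M-V/def2-TZVP//B3LYP-D3(BJ)/def2-SVP in the gas phase that comes to -3.1 kcal/mol. The blind forecast of -4.0 kcal/mol for the reaction energy in electronic energy between the separate, relaxed molecules of the two sides at ωB97M-V/def2-TZVP//B3LYP-D3(BJ)/def2-SVP in the gas phase lies 0.9 kcal/mol under the calculated value and counts as a hit.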